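`c1c2[c:5]([cH:3]cc1)[c:1]([cH:7]cc2)-[c:8]1[c:9]([C:4](=[O:6])OC[C@H]2CN(CCCc3ccccc3)CCC2)[cH:2]cc[cH:11]1`

Start with what flanks the moving part, the bond joining a benzene ring at C8 to a naphthalene at C1: `c1c2[c:5]([cH:3]cc1)[c:1]([cH:7]cc2)-[c:8]1[c:9]([C:4](=[O:6])OC[C@H]2CN(CCCc3ccccc3)CCC2)[cH:2]cc[cH:11]1` Around C8-C1, C5 belongs to a fused ring, C7 bears a hydrogen, C9 bears an acyl carbon and C11 bears a hydrogen. The step is the passage of two joined aromatic rings through a common plane. The acyl carbon is C4, with O6 as its carbonyl oxygen, and the ester oxygen leads through a methylene to a piperidine whose nitrogen holds a phenylpropyl chain. The neural network potential OrbMol v2 yielded both energies and geometries.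

The forecaster read the resting form first and placed the two rings far from coplanar, with H7 and the peri hydrogen H3 on the naphthalene side pressing against C4 and H11 on the benzene side. It judged conjugation across C8-C1 too weak to compete, and let the twist stop short of perpendicular, with the ester carbonyl resting over the naphthalene face in a mild attractive contact. The forecaster took this flat passage as the easier of the two, with the ester going past the plain hydrogen H7 and H11 going past H3. It still counted two clashes at once, and priced the H11 to H3 contact like the strain in planar phenylnaphthalene. The ester against H7 added to that bill, though the forecaster let the ester turn its thin edge to the neighbour, the rings buckle, and C8-C1 stretch and splay outward. Those relaxations, it reasoned, softened the peak considerably. The amine-bearing tail, lying far away, was left to follow passively, and the forecaster committed to a moderate barrier on those grounds.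

Now the calculation, point by point. The twist of one ring against the other moves from about 60° through 4° at the top to about 70°. On the twist at the start the forecaster said 73°, which is about 13° too wide. At the top C9 faces C7 and C11 faces C5. The torsion C9-C8-C1-C5 is 174° at the top. Where C9 passes C7, C4···H7 closes to 2.11 Å at the top, and at the top, where C11 meets C5, H11···H3 is down to 1.74 Å. C8-C1 stands at 1.50 Å at the top, against 1.49 Å at the outset and 1.49 Å at the finish. At the outset the angle C8-C1-C5 is 121°, at the top 125°, at the finish 121°. C4-C9 turns as well on the way.

On to the energies. The measure is gas-phase electronic energy, from the starting form. The calculation shows a climb of 21.7 kcal/mol to the saddle point. The barrier rests on one initial conformer. The guess for the barrier, 14.5 kcal/mol, was 7.2 kcal/mol too low. The potential was trained to match ωB97M-V with def2-TZVPD. End minus start comes to 0.2 kcal/mol, and the two count as level. The passage with C9 facing C5 was not computed.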